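How close can somebody come to this barrier and these bond lengths with only the structures to go on?

Let us begin with what the forecaster could see, and what it could not. It could see the two structures, the bonds that change, the level, the medium and the question; it could see no number of the calculation. Here is the step as drawn: `C1C[C:4](=[CH2:3])[C:2]1=[CH2:9].c1coc(C[CH:8]=[O:5])n1>>c1coc(C[C@H:8]2[CH2:9][C:2]3=[C:4](CC3)[CH2:3][O:5]2)n1`. The step drawn here, read from left to right, is a hetero-Diels-Alder reaction of a diene with a heterodienophile. Partner A is `[CH2:9]=[C:2]1CC[C:4]1=[CH2:3]`, which bears C2, C3, C4 and C9, and partner B is `[O:5]=[CH:8]Cc1ncco1`, which bears O5 and C8.

Read the drawing atom by atom. Partner A carries two methylene ends, C3 on C4 and C9 on C2, and C2 and C4 are neighbours in a four-membered ring. Partner B is an aldehyde, with C8 doubly bonded to O5. Two bonds form: C9-C8 and C3-O5. C2-C4 rises to a double bond. C9-C2 drops to a single bond, and so do C4-C3 and C8-O5. The new ring of the product holds C8, C9, C2, C4, C3 and O5.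

From these structures the forecaster reasoned that an unactivated aldehyde would be a poor partner. No catalyst would help it along. The diene locked in its four-membered ring should lower the barrier somewhat. The forecaster concluded that the aldehyde would count for more than the diene. For the lengths, the forecaster pictured C9 attacking the carbonyl carbon C8. It reasoned that C9-C8 would therefore be the shorter of the two forming bonds. It argued that C3-O5 would lag because oxygen would be the less electrophilic end and the bond would be shorter and stiffer in the product. With both bonds still stretched beyond their final lengths and the diene only partly flattened (the forecaster's mistake, since this diene is essentially flat from the start), the transition state should be central.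

Start with the height of the climb. The setting, unless another is named: electronic energy, ωB97M-V/def2-TZVP//B3LYP-D3(BJ)/def2-SVP, the gas phase, with a barrier measured from the separated molecules. Keeping the structures of the saddle point and of the minima on both sides as B3LYP-D3(BJ)/def2-SVP gave them, the barrier in electronic energy above the separated molecules in the gas phase is 15.8 kcal/mol at B3LYP-D3(BJ)/def2-SVP, 21.6 kcal/mol at M06-2X/def2-TZVP, 13.4 kcal/mol at PBE0-D3(BJ)/def2-SVP, 20.4 kcal/mol at ωB97X-D/6-311+G(d,p) and 21.9 kcal/mol at ωB97M-V/def2-TZVP. The blind forecast of 26.0 kcal/mol for the barrier in electronic energy above the separated molecules at ωB97M-V/def2-TZVP//B3LYP-D3(BJ)/def2-SVP in the gas phase was 4.1 kcal/mol too high.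

The climb can also be split between the partners. The 26.1 kcal/mol of electronic energy to distort partner A, the 18.6 kcal/mol of electronic energy to distort partner B and the electronic interaction energy of -28.9 kcal/mol between them add up to the barrier of 15.8 kcal/mol in electronic energy above the separated molecules at B3LYP-D3(BJ)/def2-SVP in the gas phase. Beyond the saddle point the path runs on to the product. Across the whole step the calculation has a reaction energy of -25.2 kcal/mol in electronic energy between the separate, relaxed molecules of the two sides at ωB97M-V/def2-TZVP//B3LYP-D3(BJ)/def2-SVP in the gas phase.

Now to the geometry of the saddle point, one forming bond at a time. The optimised structure has C9-C8 measuring 1.97 Å at the transition state. The forecast of 2.05 Å for C9-C8 was 0.08 Å too long, which counts as a hit. The oxygen end of the new ring shows C3-O5 measuring 2.08 Å. The forecast of 2.25 Å for C3-O5 was 0.17 Å too long. The finished ring has C9-C8 measuring 1.55 Å at the product end of the path and C3-O5 measuring 1.42 Å.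

That leaves the question of how far the bonds have come, and for that a scale is needed. The charges are IAO charges and the bond orders are of Wiberg's kind, in the IAO basis, at B3LYP-D3(BJ)/def2-SVP. The carbon end of the new ring shows C9-C8 with a bond order of 0.53 at the transition state, and the oxygen end shows C3-O5 with a bond order of 0.34. The framework of partner A shows C2-C4 with a bond order of 1.36, C9-C2 with a bond order of 1.35 and C4-C3 with a bond order of 1.48. The carbonyl group of partner B has C8-O5 with a bond order of 1.42. C9-C8 has made 53% of its change in bond order, and C3-O5 has made 35% of its change in bond order. On average the two forming bonds stand at 44% of their change in bond order. The calculation also assigns a synchronicity of 0.79 at the transition state. Along the path the bonds change in one stage.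

What remains is the look of the transition state. The blind forecast that the transition state would be central holds: the transition state is central.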